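`Clc1ccccc1C(c1ccccc1Cl)[S@H+:3][SiH2-:1]`

Let us put the structures on the board. Sulfur S3 carries three partners: the hydrogen H3, the silicon Si1, and a carbon that bears one hydrogen and two phenyl rings, each ring with a chlorine on the position next to the point of attachment. Silicon Si1 holds two hydrogens of its own besides its bond to sulfur. As drawn, S3 has a formal positive charge and its neighbour Si1 a formal negative charge.

We write the step out: `Clc1ccccc1C(c1ccccc1Cl)[S@H+:3][SiH2-:1]>>Clc1ccccc1C(c1ccccc1Cl)[S:3][SiH3:1]`. Reading across, Si1-H3 forms and S3-H3 breaks, and the product carries no formal charges, with three hydrogens on silicon. The step drawn here, read from left to right, is a shift of a hydrogen from sulfur to silicon in the Lewis adduct of a silylene with a single thiol molecule, the second half of the insertion into the S-H bond, computed in the gas phase.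

The saddle point and the minima on both sides are optimised at B3LYP-D3(BJ)/def2-SVP, and every other level we write up is a single point on those geometries. Two questions stand open. How high is the saddle point above the reactant at each level? And how far apart do the levels put it?

Unless something else is named, barriers are counted from the reactant at its lowest located minimum and given in electronic energy, in the gas phase, at B3LYP-D3(BJ)/def2-SVP. Our reference on the board is a barrier of 14.5 kcal/mol at B3LYP-D3(BJ)/def2-SVP in the gas phase, in electronic energy, above the reactant at its lowest located minimum. We keep the geometries and turn to the next level, where the calculation finds a barrier of 13.8 kcal/mol at PBE0-D3(BJ)/def2-SVP//B3LYP-D3(BJ)/def2-SVP in the gas phase, in electronic energy, above the reactant at its lowest located minimum. With the same functional name and the next basis set, the entry is a barrier of 14.6 kcal/mol at PBE0-D3(BJ)/def2-TZVP//B3LYP-D3(BJ)/def2-SVP in the gas phase, in electronic energy, above the reactant at its lowest located minimum. The remaining entry belongs to another functional, and it reads as a barrier of 15.7 kcal/mol at ωB97X-D/def2-SVP//B3LYP-D3(BJ)/def2-SVP in the gas phase, in electronic energy, above the reactant at its lowest located minimum.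

Now the two ends of the step, reactant and product. The reference entry is a reaction energy of -44.2 kcal/mol at B3LYP-D3(BJ)/def2-SVP in the gas phase, in electronic energy, between the reactant and the product, each at its lowest located minimum. Beside it we write a reaction energy of -45.4 kcal/mol at PBE0-D3(BJ)/def2-SVP//B3LYP-D3(BJ)/def2-SVP in the gas phase, in electronic energy, between the reactant and the product, each at its lowest located minimum. The next basis set brings a reaction energy of -45.5 kcal/mol at PBE0-D3(BJ)/def2-TZVP//B3LYP-D3(BJ)/def2-SVP in the gas phase, in electronic energy, between the reactant and the product, each at its lowest located minimum. The remaining level closes the row with a reaction energy of -47.1 kcal/mol at ωB97X-D/def2-SVP//B3LYP-D3(BJ)/def2-SVP in the gas phase, in electronic energy, between the reactant and the product, each at its lowest located minimum.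

How far does each level stand from the one that gave the geometries? We take the barriers in the same order. With B3LYP-D3(BJ)/def2-SVP as the reference, PBE0-D3(BJ)/def2-SVP//B3LYP-D3(BJ)/def2-SVP moves the barrier, counted from the reactant at its lowest located minimum, by no more than 0.7 kcal/mol, in electronic energy in the gas phase: the two values count as about the same. For the next basis set, with B3LYP-D3(BJ)/def2-SVP as the reference, PBE0-D3(BJ)/def2-TZVP//B3LYP-D3(BJ)/def2-SVP moves the barrier, counted from the reactant at its lowest located minimum, by no more than 0.1 kcal/mol, in electronic energy in the gas phase: the two values count as about the same. And for the remaining level, with B3LYP-D3(BJ)/def2-SVP as the reference, ωB97X-D/def2-SVP//B3LYP-D3(BJ)/def2-SVP gives a barrier, counted from the reactant at its lowest located minimum, that is 1.2 kcal/mol higher, in electronic energy in the gas phase.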